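`CC1(O)[C:8](=[O:6])O[CH2:2][C:9]1(O)[OH:4]`

Read the drawing and two groups stand out on one five-membered ring, an ester carbonyl at C8 and a carbon, C9, with two hydroxyl groups on it: `CC1(O)[C:8](=[O:6])O[CH2:2][C:9]1(O)[OH:4]>>CC(O)([C:8]1([OH:6])O[CH2:2]1)[C:9](O)=[O:4]`. What changes in this step is this: a carbon-carbon bond forms, a hydrogen-oxygen bond forms, a carbon-carbon bond breaks, a hydrogen-oxygen bond breaks, a carbon-oxygen single bond becomes a double bond and a carbon-oxygen double bond becomes a single bond; the class of this step holds steps that start from one molecule, taken from two public data sets and computed anew, that share one pattern of such changes with it. Membership goes by the changing bonds and by which of them share an atom, not by what else the molecule bears; the largest member has 10 non-hydrogen atoms.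

The reactant ring runs from C8 through the ring oxygen to the methylene carbon C2, on to C9, and back to C8 through a carbon that bears a methyl group and a hydroxyl group. That carbon is the direct neighbour of both C8 and C9. C8 is the carbonyl carbon of the ester, double-bonded to O6 and single-bonded to the ring oxygen. C2 carries two hydrogens and is bonded to the ring oxygen and to C9. C9 has no hydrogen of its own, and one of its two hydroxyl oxygens is O4, which carries H4.

Two bonds break and two form. C9-C2 breaks, and C2 gets a new partner as C2-C8 forms. O4-H4 breaks and O6-H4 forms, which puts H4 on the oxygen of the former carbonyl. C9-O4 rises to a double bond and C8-O6 drops to a single bond. At the saddle point the reacting atoms C9, C2, C8, O6, H4 and O4 form a ring of six atoms. The product is new in two places: C2, C8 and the former ring oxygen close a three-membered ring, an epoxide with a hydroxyl group on C8, and C9 is now the carbon of a carboxylic acid, outside any ring, with O4 as its carbonyl oxygen.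

Both barriers count from the minimum at the reactant end of the path, at B3LYP-D3(BJ)/def2-SVP in the gas phase, with geometries and harmonic frequencies of that level; in this class one molecule passes through the saddle point. To the electronic barrier is added the change in zero-point energy, the energy that a molecule's vibrations keep even at absolute zero. With zero-point energy the barrier of this step reads 68.9 kcal/mol, in electronic energy 72.3 kcal/mol: they differ by the correction, -3.4 kcal/mol. 162 of this class's steps give a median correction of -3.3 kcal/mol; their middle four fifths span -4.6 kcal/mol to -2.2 kcal/mol; the step told here lies inside that range. A margin of 1.3 kcal/mol around the electronic barrier less 3.3 kcal/mol took in at least four in five of these steps: keep it for a further step. Here: 69.0 kcal/mol with the median correction, 68.9 kcal/mol by the calculation: 0.1 kcal/mol apart, inside the margin.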